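`C[N+:8](C)(C)[N-:9][C:6](=[O:5])[c:4]1cccc(Cl)c1`

I start with what is drawn. N8 carries three methyl groups and a formal positive charge. Next to it, N9 carries a formal negative charge. N9 is also bonded to the acyl carbon C6, and C6 holds O5 and the ring carbon C4. A chlorine sits meta to C4 on the ring. The step as drawn is `C[N+:8](C)(C)[N-:9][C:6](=[O:5])[c:4]1cccc(Cl)c1>>C[N:8](C)C.Clc1ccc[c:4]([N:9]=[C:6]=[O:5])c1`. As drawn, from left to right, this step is a Curtius-type rearrangement of an N-acyl aminimide, the carbon group passing from the acyl carbon to nitrogen as the tertiary amine leaves. I read the changes off the two sides. C4-N9 forms. C4-C6 breaks. N9-N8 breaks. C6-N9 rises to a double bond. Trimethylamine leaves, and the ring ends up on N9.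

How high should the climb be? The forecaster pictured one motion, with C4 migrating onto N9 as the amine departed. The forecaster reasoned that trimethylamine was a good leaving group and that the weak nitrogen-nitrogen bond would keep the barrier beneath what a carbon-carbon cleavage would need. It reasoned that the meta chlorine would make C4 a little less nucleophilic and would push the barrier up somewhat. The forecaster judged that such compounds would still need strong heating.

What about the overall energy change? The forecaster reasoned that the charge-separated reactant would be high in energy in the gas phase. It expected the two neutral products to lie clearly beneath it. It mistook both breaking single bonds for weak ones, though only N9-N8 is weak and C4-C6 is strong, and reasoned that trading the two for a carbon-nitrogen double bond and a neutral amine should release energy.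

Now I commit to a convention. The level is ωB97M-V/def2-TZVP//B3LYP-D3(BJ)/def2-SVP in the gas phase and the energies are given in electronic energy, unless something else is named; a barrier is counted from the reactant at its lowest located minimum. The calculation arrives at a barrier of 39.8 kcal/mol in electronic energy above the reactant at its lowest located minimum at ωB97M-V/def2-TZVP//B3LYP-D3(BJ)/def2-SVP in the gas phase. The blind forecast of 33.0 kcal/mol for the barrier in electronic energy above the reactant at its lowest located minimum at ωB97M-V/def2-TZVP//B3LYP-D3(BJ)/def2-SVP in the gas phase came out 6.8 kcal/mol too low.

Where does the count begin? I take the other starting point now. The path's own end gives a barrier of 39.8 kcal/mol in electronic energy above the minimum at the reactant end of the path at ωB97M-V/def2-TZVP//B3LYP-D3(BJ)/def2-SVP in the gas phase.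

I keep the geometries and change the method. With the saddle point and the minima on both sides kept as optimised at B3LYP-D3(BJ)/def2-SVP, the barrier in electronic energy above the reactant at its lowest located minimum in the gas phase comes to 36.1 kcal/mol at B3LYP-D3(BJ)/def2-SVP, 40.8 kcal/mol at M06-2X/6-311+G(d,p), 41.9 kcal/mol at M06-2X/6-31G(d), 36.7 kcal/mol at PBE0-D3(BJ)/def2-TZVP and 39.8 kcal/mol at ωB97M-V/def2-TZVP. Now I take the shifts one at a time. In electronic energy in the gas phase, the change from B3LYP-D3(BJ)/def2-SVP to M06-2X/6-311+G(d,p)//B3LYP-D3(BJ)/def2-SVP raises the barrier, counted from the reactant at its lowest located minimum, by 4.7 kcal/mol. Next, in electronic energy in the gas phase, the change from B3LYP-D3(BJ)/def2-SVP to M06-2X/6-31G(d)//B3LYP-D3(BJ)/def2-SVP raises the barrier, counted from the reactant at its lowest located minimum, by 5.8 kcal/mol. Last, in electronic energy in the gas phase, the change from B3LYP-D3(BJ)/def2-SVP to PBE0-D3(BJ)/def2-TZVP//B3LYP-D3(BJ)/def2-SVP moves the barrier, counted from the reactant at its lowest located minimum, by 0.6 kcal/mol, which counts as about the same.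

Where does the step lead? The path closes with a -22.0 kcal/mol reaction energy in electronic energy between the minima at the two ends of the path at ωB97M-V/def2-TZVP//B3LYP-D3(BJ)/def2-SVP in the gas phase. I note a -27.2 kcal/mol reaction energy in electronic energy between the minima at the two ends of the path at B3LYP-D3(BJ)/def2-SVP in the gas phase. I then reach a -14.2 kcal/mol reaction energy in electronic energy between the separate, relaxed molecules of the two sides at ωB97M-V/def2-TZVP//B3LYP-D3(BJ)/def2-SVP in the gas phase. As to the reaction energy, the blind forecast of -22.0 kcal/mol for the reaction energy in electronic energy between the separate, relaxed molecules of the two sides at ωB97M-V/def2-TZVP//B3LYP-D3(BJ)/def2-SVP in the gas phase came out 7.8 kcal/mol too low.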